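In `COC(=O)[C@@H]1C[C@H:6]2[N:7]=[N:4][C@:9]1(C)[N:8]=[N:3]2>>COC(=O)[C@@H]1C[CH:6]=[N:7][N:4]=[C:9]1C.[N:3]#[N:8]`, the bonds that have to be broken are C9-N8 and N3-C6; the list of bonds to be made between separate atoms stays empty.

As drawn, from left to right, this step is a retro-Diels-Alder loss of dinitrogen from the bicyclic adduct of an azine and an alkene.

What is the reactant? The molecule `COC(=O)[C@@H]1C[C@H:6]2[N:7]=[N:4][C@:9]1(C)[N:8]=[N:3]2` is a bicycle with two bridgehead carbons, C6 and C9, joined by three bridges of two atoms each. One bridge is the pair N7 and N4, double-bonded to each other, with N7 on C6 and N4 on C9. The second is the pair N3 and N8, also double-bonded to each other, with N3 on C6 and N8 on C9. The third is a carbon pair: a methylene group on C6 and a ring carbon bearing the ester on C9. Any two bridges make a six-membered ring, so the bicycle holds three such rings.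

What sits at the reacting atoms? C9 has four non-hydrogen neighbours: a methyl group, N4, N8 and the ring carbon that bears the methyl ester group. C6 has one hydrogen, and its other neighbours are N7, N3 and the methylene group. The ester group therefore stands next to C9, and the methylene group next to C6. The four nitrogen atoms bear no substituents.

What leaves? N3 and N8 depart as one molecule, `[N:3]#[N:8]`, and N8-N3 rises to a triple bond.

What stays behind? The remaining ring holds six atoms: C6, N7, N4, C9, the ester-bearing carbon and the methylene carbon. This is the product `COC(=O)[C@@H]1C[CH:6]=[N:7][N:4]=[C:9]1C`. C9-N4 rises to a double bond, C6-N7 rises to a double bond, and N7-N4 drops to a single bond. The product thus has two carbon-nitrogen double bonds, linked through the single bond between the two ring nitrogens.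

How do the neighbours of each atom change? C6 and C9 each go from four neighbours to three, and each of N3 and N8 goes from two neighbours to one. N7 and N4 keep two neighbours each. The methyl group stays on C9 and the hydrogen stays on C6.

What happens to the stereocentres? C6 and C9 are drawn as stereocentres in the reactant alone. The ester-bearing carbon is drawn as a stereocentre on both sides, and its ester group, its hydrogen and its bond to the methylene carbon are the same on both sides. Each species as drawn is neutral.

At B3LYP-D3(BJ)/def2-SVP in the gas phase: electronic energies, counted from the minimum at the reactant end of the path; a bond's progress is the share made of its change in Wiberg bond order between the path's two ends.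

9.3 kcal/mol is the barrier, -36.3 kcal/mol the reaction energy.

The saddle point in numbers: C9-N8 1.83 Å (bond order 0.54) and N3-C6 1.79 Å (bond order 0.59).

The 376 steps of its class, computed alike, have a median of 39% for how far the two breaking bonds have come at the saddle point, and eight of ten lie between 36% and 42%; here it is 42% on the mean: this step lies at the upper edge of that span, within a point of its end.

These steps split at their median reaction energy, -35.3 kcal/mol: the more downhill half has its saddle points at a median of 38%, the other half at 39%: within a point of each other: in this class the two halves do not part; this step is of the more downhill half.

Three classes, computed alike and ordered by their median reaction energies, each with that median and, behind it, the median of how far the bonds have come at its saddle points: this step's class, 376 steps: -35.3 kcal/mol, 39%; a 1,3-dipolar cycloaddition of a sulfine (a thiocarbonyl oxide) to an alkene, 511 steps: -32.1 kcal/mol, 37%; a [2,3]-sigmatropic rearrangement of a propargylic sulfenate to an allenyl sulfoxide, 78 steps: +4.1 kcal/mol, 50%.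

Within 3 points of the median of this step's class: there lie eight of ten or more of its steps, and so much a next step of the class has to allow for. At the more reliable ωB97M-V/def2-TZVP the median reaction energy for the 1,3-dipolar cycloaddition of a sulfine to an alkene would be about -28 kcal/mol in place of -32.1 kcal/mol. At ωB97M-V/def2-TZVP the median reaction energy for the [2,3]-sigmatropic rearrangement of a propargylic sulfenate to an allenyl sulfoxide would be about -4 kcal/mol in place of +4.1 kcal/mol, so over half of the steps counted for it are downhill, not uphill.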